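Which bonds have to be made and broken in `c1ccc([C:6]#[N+:2][N-:8][CH:7]=[O:4])cc1>>c1ccc(-[c:6]2[o:4][cH:7][n:8][n:2]2)cc1`?

The step drawn here, read from left to right, is a ring closure of an N-acyl nitrile imine to a 1,3,4-oxadiazole.

C6-O4 is the one new bond that has to be made. Three further bonds between labelled atoms change their order: C6-N2, N8-C7 and C7-O4. None of these three is lost, and every atom keeps the neighbours it has in the reactant.

What does the reactant look like along its chain? C6 carries the phenyl ring and is joined by a triple bond to N2, which bears a formal positive charge. N2 is joined to N8, which bears a formal negative charge. N8 carries the formyl group, in which C7 holds one hydrogen and a double bond to O4. The chain therefore runs C6, N2, N8, C7, O4, and the new bond joins its two ends.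

What becomes of the three bonds that remain? C6-N2 is a triple bond in the reactant and drops to a double bond. N8-C7 is a single bond in the reactant and rises to a double bond. C7-O4 is a double bond in the reactant and drops to a single bond.

What is new in the product? It holds a five-membered ring, closed by C6-O4, and the two formal charges of the reactant are gone. C6 now bears the phenyl ring and O4 as well as N2, and O4 stands between two ring carbons, C6 and C7.

Barriers from the reactant at its lowest located minimum, in electronic energy, in the gas phase, on geometries optimised at B3LYP-D3(BJ)/def2-SVP.

This step's barrier reads 8.0 kcal/mol at M06-2X/def2-TZVP and 4.9 kcal/mol at ωB97M-V/def2-TZVP, a move by -3.1 kcal/mol.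

The class's own record, 97 steps computed alike: a median move of -3.2 kcal/mol, eight of ten from -3.4 kcal/mol to -3.1 kcal/mol: this step lies at the upper edge of that span.

The barrier at M06-2X/def2-TZVP with the class's median added came within 0.2 kcal/mol of the barrier at ωB97M-V/def2-TZVP in eight of ten or more of these steps: allow for as much on a next step of the class.

This step's own sum, 4.8 kcal/mol, misses its barrier at ωB97M-V/def2-TZVP by 0.1 kcal/mol: within the allowance; taken as it is, the barrier at M06-2X/def2-TZVP misses that at ωB97M-V/def2-TZVP by 3.1 kcal/mol; this step is one of the 97 steps counted.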